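Read the groups at the reacting atoms straight off the structures as drawn: `CC[CH:4]=[C:7]=O.CC[CH:6]=[C:3]=O>>CC[C@H:4]1[C:7](=O)[C@H:6](CC)[C:3]1=O`. As drawn, from left to right, this step is a [2+2] cycloaddition of two ketenes to a cyclobutane-1,3-dione.

What sits on the reacting atoms? On the left you have two molecules of one compound, and each is a ketene with a single ethyl group. In the first molecule, C4 carries the ethyl group and one hydrogen, and C7 carries only its oxygen. In the second molecule, C6 carries the ethyl group and one hydrogen, and C3 carries only its oxygen. Each molecule holds a chain of three atoms, carbon, carbon, oxygen, linked by two double bonds.

Which bonds have to change? Follow the labels across to the right. C4-C3 forms, a new bond between the two molecules. C7-C6 forms as well, and it is also a new bond between them. So two bonds form, and each runs from the ethyl-bearing carbon of one molecule to the carbon that carries the oxygen in the other.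

And the double bonds between carbons? C4-C7 drops to a single bond, and C6-C3 drops to a single bond. Does any bond break? As drawn, none does, and both carbon-oxygen double bonds appear on both sides of the arrow.

What is new on the right? You now have a four-membered ring of C4, C7, C6 and C3. Around it, C7 and C3 are carbonyl carbons, and C4 and C6 each bear an ethyl group and one hydrogen.

In this class two molecules meet at the saddle point; level, geometries and harmonic frequencies: B3LYP-D3(BJ)/def2-SVP, gas phase; both barriers count from the separated molecules. The energy that vibrations keep at absolute zero, the zero-point energy, differs between starting point and saddle point: that difference is added. The barrier goes from 13.9 kcal/mol in electronic energy to 15.4 kcal/mol with zero-point energy: by +1.5 kcal/mol. In the 99 reactions counted for this class the median correction is +1.2 kcal/mol, four in five from +0.7 kcal/mol to +1.7 kcal/mol. A margin of 0.5 kcal/mol around the electronic barrier plus 1.2 kcal/mol took in at least four in five of these reactions: keep it for a further reaction. For this reaction the sum is 15.1 kcal/mol, the computed barrier 15.4 kcal/mol: a gap of 0.3 kcal/mol, inside the margin.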